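What would one make of `C1[C@H]2[N:3]([CH2:4]1)[C@H:7]2[CH:5]=[O:8]>>C1[C@H]2[NH:3][C@@H:4]1[O:8][CH:5]=[CH:7]2` on first sight? The forecaster pictured one event in which the three-membered ring opens, a hydrogen shifts to nitrogen and the aldehyde oxygen closes a new ring.

What do the drawn structures require? The reactant is `C1[C@H]2[N:3]([CH2:4]1)[C@H:7]2[CH:5]=[O:8]` and the product is `C1[C@H]2[NH:3][C@@H:4]1[O:8][CH:5]=[CH:7]2`. N3 is bonded to both C4 and C7 in the reactant. C7-N3 breaks, and C4-H4 breaks. N3-H4 forms, and O8-C4 forms. O8-C5 drops to a single bond, and C5-C7 rises to a double bond. The reacting atoms N3, C4, H4, C7, C5 and O8 make up a ring of six atoms at the transition state.

How did the forecaster reason toward the bond lengths? The forecaster thought that the cleavage of the bond between ring carbon and nitrogen drives everything else, so it expected that bond to be substantially stretched at the saddle point. The forecaster reasoned that the nitrogen should become basic enough to accept the hydrogen as this bond lengthens. It expected the oxygen to capture a cation-like carbon, and it guessed that the new bond to oxygen would be somewhat the longer of the two heavy-atom distances.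

How did it reason toward the barrier? The forecaster argued that opening the small ring should supply a driving force. The forecaster held that breaking a bond from carbon to hydrogen inside a rigid bicycle should still be costly, since six centres would have to be arranged in a constrained cycle. It expected these two influences to offset one another in part, and it guessed a barrier on that reasoning.

Where did it place the transition state? The forecaster weighed the expected release of energy against the need for hydrogen transfer, and it guessed a central transition state.

What does the geometry of the saddle point look like? In the reactant the calculation gives C7-N3 measuring 1.49 Å in the reactant as the data set optimised it and C4-H4 measuring 1.10 Å. At the saddle point it gives lengths of 1.29 Å for N3-H4 and 2.26 Å for O8-C4 and 1.33 Å for C4-H4 and 2.16 Å for C7-N3 at the transition state. The product has O8-C4 measuring 1.44 Å in the product as the data set optimised it and N3-H4 measuring 1.03 Å.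

How far has each bond come? A word on definitions is needed: bond orders are Wiberg bond orders in the IAO basis and charges are IAO charges, at B3LYP-D3(BJ)/def2-SVP on the data set's geometries. For the two breaking bonds, C7-N3 has made 75% of its change in bond order at the transition state, and C4-H4 has made 56% of its change in bond order. For the two forming bonds, N3-H4 has made 47% of its change in bond order, and O8-C4 has made 24% of its change in bond order. Between the two heavy-atom bonds, at the transition state, O8-C4 is less advanced than C7-N3. Over the set, the four forming and breaking bonds have made 50% of their change in bond order on average at the transition state, and the calculation gives a synchronicity of 0.80 at the transition state. The aldehyde unit shows a bond order of 1.49 for O8-C5 at the transition state and a bond order of 1.42 for C5-C7.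

Where does the charge sit? On C7 the calculation gives -0.11 e on C7 in the reactant as the data set optimised it and then -0.27 e on C7 at the transition state. On C4 it gives -0.14 e on C4 in the reactant as the data set optimised it and then 0.02 e on C4 at the transition state.

How high is the barrier? The convention comes before the number: what follows is enthalpy at B97-D3/def2-mSVP in the gas phase wherever nothing else is named, with each barrier counted from the reactant as the data set optimised it. The energies at B97-D3/def2-mSVP are those of the data set of Grambow, Pattanaik and Green; the set checked that the motion of the imaginary mode fits the bonds that change and reports no path followed down from the saddle point; bond orders, charges and any energy named at B3LYP-D3(BJ)/def2-SVP are ours, on the data set's geometries. The calculation gives a barrier of 56.7 kcal/mol in enthalpy at B97-D3/def2-mSVP in the gas phase (above the reactant as the data set optimised it). Between the two sides it gives a reaction energy of -3.5 kcal/mol in enthalpy at B97-D3/def2-mSVP in the gas phase (between the two sides as the data set optimised them). For the way back it gives a 60.2 kcal/mol reverse barrier in enthalpy at B97-D3/def2-mSVP in the gas phase (above the product as the data set optimised it).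

What became of each guess? On the barrier: the blind forecast of 37.0 kcal/mol for the barrier in enthalpy at B97-D3/def2-mSVP in the gas phase (above the reactant as the data set optimised it) came out 19.7 kcal/mol too low. On the breaking ring bond: the blind forecast of 2.00 Å for C7-N3 at the transition state came out 0.16 Å too short. On the closing bond to oxygen: the forecast of 2.10 Å for O8-C4 came out 0.16 Å too short. On the position of the saddle point: the blind forecast that the transition state would be central holds: the saddle point is central.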